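How much of the new ring exists when this pair of molecules crosses the saddle point, and what does the crossing cost? The step as drawn is `CS(=O)(=O)[N:3]=[N+:6]=[N-:4].CC(=O)[C:7]#[CH:8]>>CC(=O)[c:7]1[n:3](S(C)(=O)=O)[n:6][n:4][cH:8]1`. The step drawn here, read from left to right, is a 1,3-dipolar cycloaddition of an azide to an alkyne. Partner A is `CS(=O)(=O)[N:3]=[N+:6]=[N-:4]`, which bears N3, N4 and N6, and partner B is `[CH:8]#[C:7]C(C)=O`, which bears C7 and C8.

Start with the drawing. The new bonds are N3-C7 and N4-C8. The product carries a five-membered ring. N3 bears the methanesulfonyl group, C7 bears the acetyl group and C8 bears a hydrogen, so the two groups end up on neighbouring ring atoms. The drawing leaves the rest open. Is there an intermediate on the way, or a single passage? The path runs in one stage.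

Is the saddle point a genuine one? The structure has a single imaginary frequency of 424i cm-1. How long are the new bonds there? The optimised geometry has lengths of 2.22 Å for N3-C7 and 2.07 Å for N4-C8 at the transition state. Lengths alone leave open how much bonding exists, and that has to be known separately. The charges are IAO charges and the bond orders are of Wiberg's kind, in the IAO basis, at B3LYP-D3(BJ)/def2-SVP. In these terms the calculation finds a bond order of 0.25 for N3-C7 at the transition state and a bond order of 0.36 for N4-C8. And as a share of the whole change? On average the two forming bonds stand at 24% of their change in bond order. What of the bonds already present in the two partners? Here the calculation has a bond order of 2.12 for N6-N4 and a bond order of 2.48 for C7-C8. Where, then, does the saddle point lie between the two ends? The transition state is early.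

Which partner gives electrons? Two orbital pairings are open, and each needs checking. The gap from the HOMO of partner B to the LUMO of partner A at B3LYP-D3(BJ)/def2-SVP, 5.3 eV, is smaller than the gap from the HOMO of partner A to the LUMO of partner B at B3LYP-D3(BJ)/def2-SVP, 6.5 eV. The charges on the partners are the direct test: the saddle point carries a net charge of -0.02 e on partner A at the transition state and a net charge of 0.02 e on partner B at the transition state.

Now the cost. For all energies here, the level is ωB97M-V/def2-TZVP//B3LYP-D3(BJ)/def2-SVP in the gas phase, the energies are given in electronic energy and a barrier is counted from the complex of the two partners, unless something else is named. How high is the climb? The computed answer is a 23.7 kcal/mol barrier at ωB97M-V/def2-TZVP//B3LYP-D3(BJ)/def2-SVP in the gas phase, in electronic energy, above the complex of the two partners. What does it take to bend each partner into shape? The electronic distortion energy of partner A at B3LYP-D3(BJ)/def2-SVP in the gas phase, 23.1 kcal/mol, is larger than that of partner B, 7.4 kcal/mol. Against that stands an electronic interaction energy of -21.9 kcal/mol between the two distorted partners at the transition state at B3LYP-D3(BJ)/def2-SVP in the gas phase. Where does the step end? Its two ends are separated by a reaction energy of -58.8 kcal/mol at ωB97M-V/def2-TZVP//B3LYP-D3(BJ)/def2-SVP in the gas phase, in electronic energy, between the minima at the two ends of the path.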